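What barrier does each level of theory give for the step `FC(F)C[C:8]1(CC(F)F)[N:6]=[N:2][CH2:1][S:5]1>>FC(F)C[C-:8](CC(F)F)[S+:5]=[CH2:1].[N:6]#[N:2]`?

Two bonds have to break, C1-N2 and N6-C8, and none forms as drawn. The ring of the reactant has five atoms: C1, N2, N6, C8 and S5. C8 carries two difluoroethyl groups, and C1 is a methylene end between N2 and S5. Once the two carbon-nitrogen bonds are gone, N2 and N6 leave as dinitrogen, and N2-N6, drawn double in the ring, ends as a triple bond. C1-S5 rises to a double bond. The organic product bears a formal positive charge on S5 and a formal negative charge on C8. As drawn, from left to right, this step is a loss of dinitrogen from a 2,5-dihydro-1,3,4-thiadiazole to a reactive thiocarbonyl ylide, which goes on to a thiirane in the Barton-Kellogg olefination.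

The saddle point and the minima on both sides were optimised at B3LYP-D3(BJ)/def2-SVP, and every other level is a single point on those geometries. How high is the barrier at that level, what does each other level give for this saddle point, and by how much does each value stand apart from the first?

For the energies, unless something else is named, barriers are counted from the reactant at its lowest located minimum and given in electronic energy, in the gas phase, at B3LYP-D3(BJ)/def2-SVP. The starting value is a barrier of 29.4 kcal/mol at B3LYP-D3(BJ)/def2-SVP in the gas phase, in electronic energy, above the reactant at its lowest located minimum. A change of basis set alone brings a barrier of 29.1 kcal/mol at B3LYP-D3(BJ)/6-31G(d)//B3LYP-D3(BJ)/def2-SVP in the gas phase, in electronic energy, above the reactant at its lowest located minimum. A further single point, on that basis set, yields a barrier of 35.5 kcal/mol at M06-2X/6-31G(d)//B3LYP-D3(BJ)/def2-SVP in the gas phase, in electronic energy, above the reactant at its lowest located minimum. Back on the basis set of the geometry, the calculation arrives at a barrier of 35.2 kcal/mol at PBE0-D3(BJ)/def2-SVP//B3LYP-D3(BJ)/def2-SVP in the gas phase, in electronic energy, above the reactant at its lowest located minimum. Another level on that basis set comes to a barrier of 37.4 kcal/mol at ωB97X-D/def2-SVP//B3LYP-D3(BJ)/def2-SVP in the gas phase, in electronic energy, above the reactant at its lowest located minimum. The last level, on a basis set of its own, gives a barrier of 32.7 kcal/mol at ωB97M-V/def2-TZVP//B3LYP-D3(BJ)/def2-SVP in the gas phase, in electronic energy, above the reactant at its lowest located minimum.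

Now the two sides of the step, the ring on one side and the ylide with dinitrogen on the other. The starting value here is a reaction energy of 9.7 kcal/mol at B3LYP-D3(BJ)/def2-SVP in the gas phase, in electronic energy, between the separate, relaxed molecules of the two sides. The change of basis set alone brings a reaction energy of 13.8 kcal/mol at B3LYP-D3(BJ)/6-31G(d)//B3LYP-D3(BJ)/def2-SVP in the gas phase, in electronic energy, between the separate, relaxed molecules of the two sides. The next single point yields a reaction energy of 15.8 kcal/mol at M06-2X/6-31G(d)//B3LYP-D3(BJ)/def2-SVP in the gas phase, in electronic energy, between the separate, relaxed molecules of the two sides. After it comes a reaction energy of 16.7 kcal/mol at PBE0-D3(BJ)/def2-SVP//B3LYP-D3(BJ)/def2-SVP in the gas phase, in electronic energy, between the separate, relaxed molecules of the two sides. The level that then stands in the sequence gives a reaction energy of 13.8 kcal/mol at ωB97X-D/def2-SVP//B3LYP-D3(BJ)/def2-SVP in the gas phase, in electronic energy, between the separate, relaxed molecules of the two sides. The last level arrives at a reaction energy of 3.9 kcal/mol at ωB97M-V/def2-TZVP//B3LYP-D3(BJ)/def2-SVP in the gas phase, in electronic energy, between the separate, relaxed molecules of the two sides.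

That leaves the shifts of the barrier against the geometry's own level, taken in the same sequence. For the change of basis set, in electronic energy in the gas phase, the change from B3LYP-D3(BJ)/def2-SVP to B3LYP-D3(BJ)/6-31G(d)//B3LYP-D3(BJ)/def2-SVP moves the barrier, counted from the reactant at its lowest located minimum, by 0.3 kcal/mol: the two values count as about the same. The next single point stands apart as well: in electronic energy in the gas phase, the change from B3LYP-D3(BJ)/def2-SVP to M06-2X/6-31G(d)//B3LYP-D3(BJ)/def2-SVP raises the barrier, counted from the reactant at its lowest located minimum, by 6.1 kcal/mol. For the level after it, in electronic energy in the gas phase, the change from B3LYP-D3(BJ)/def2-SVP to PBE0-D3(BJ)/def2-SVP//B3LYP-D3(BJ)/def2-SVP raises the barrier, counted from the reactant at its lowest located minimum, by 5.8 kcal/mol. The fourth single point comes next, and in electronic energy in the gas phase, the change from B3LYP-D3(BJ)/def2-SVP to ωB97X-D/def2-SVP//B3LYP-D3(BJ)/def2-SVP raises the barrier, counted from the reactant at its lowest located minimum, by 8.0 kcal/mol. For the last of them, in electronic energy in the gas phase, the change from B3LYP-D3(BJ)/def2-SVP to ωB97M-V/def2-TZVP//B3LYP-D3(BJ)/def2-SVP raises the barrier, counted from the reactant at its lowest located minimum, by 3.3 kcal/mol.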